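Read the drawing before anything else: `C[C:6](C)=[S+:2][O-:9].O=C(C(F)(F)F)[C:5]1=[CH:8]CCC1>>C[C:6]1(C)[S:2][O:9][C@H:8]2CCC[C@@:5]12C(=O)C(F)(F)F`. What sits on the reacting atoms? C6 carries two methyl groups and a double bond to S2, which bears O9 with its negative charge. The alkene partner holds a five-membered carbon ring. Its double bond is C5-C8, where C5 bears the trifluoroacetyl group and C8 bears one hydrogen. The drawing also fixes the bookkeeping. C6-C5 forms and O9-C8 forms, C6-S2 drops to a single bond, and C5-C8 drops to a single bond.

As drawn, from left to right, this step is a 1,3-dipolar cycloaddition of a sulfine (a thiocarbonyl oxide) to an alkene. The group on the reacting carbon of the ring sits under the dipole's middle atom, and the ring that holds the reacting double bond points away from that atom.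

None of this gives a height, and a height is what has to be known. From the structures one would expect the trifluoromethyl group to make the carbonyl a powerful acceptor. The forecaster reasoned that this would lower the accepting orbital of the alkene, which should ease the climb. The forecaster also reasoned that C5 and C6 would become adjacent quaternary centres, and it expected the transition state to pay for that. For the products, the forecaster reasoned that two new sigma bonds in place of two pi bonds would release much energy. It expected weak sulfur-oxygen and carbon-sulfur single bonds to give some of that back. A fused ring with adjacent quaternary centres should also cost energy, and the sulfine would lose its delocalization. The forecaster concluded that the step would be clearly but not dramatically exothermic.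

What does the calculation say, and under which convention? The level is ωB97M-V/def2-TZVP//B3LYP-D3(BJ)/def2-SVP in the gas phase and the energies are given in electronic energy, unless something else is named; a barrier is counted from the separated molecules. The saddle point stands at a barrier in electronic energy above the separated molecules at ωB97M-V/def2-TZVP//B3LYP-D3(BJ)/def2-SVP in the gas phase that comes to 14.8 kcal/mol. The blind forecast of 19.0 kcal/mol for the barrier in electronic energy above the separated molecules at ωB97M-V/def2-TZVP//B3LYP-D3(BJ)/def2-SVP in the gas phase was 4.2 kcal/mol too high.

But is that zero the only one worth asking about? The two partners also form a complex, and that gives a second place to count from. The same saddle point then carries a barrier in electronic energy above the complex of the two partners at ωB97M-V/def2-TZVP//B3LYP-D3(BJ)/def2-SVP in the gas phase that comes to 21.4 kcal/mol. The level of the geometries has its own pair of zeros. Counted from the complex of the two partners the barrier in electronic energy at B3LYP-D3(BJ)/def2-SVP in the gas phase is 11.4 kcal/mol higher than counted from the separated molecules. Keep basis-set superposition in mind: with a double-zeta basis, partners that sit close use each other's basis functions, so the complex and the saddle point both come out a few kcal/mol too low relative to the separated molecules.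

Next question: what happens to the number when the structures stay fixed and only the method of the energy changes? The barrier in electronic energy above the separated molecules in the gas phase, always with the saddle point and the minima on both sides as optimised at B3LYP-D3(BJ)/def2-SVP, comes to 2.6 kcal/mol at B3LYP-D3(BJ)/def2-SVP, 16.5 kcal/mol at B3LYP/6-31G(d), 14.5 kcal/mol at B3LYP-D3(BJ)/def2-TZVP, 7.1 kcal/mol at M06-2X/6-311+G(d,p) and 14.8 kcal/mol at ωB97M-V/def2-TZVP. Each of these can be held against the geometry's own level. First, going from B3LYP-D3(BJ)/def2-SVP to B3LYP/6-31G(d)//B3LYP-D3(BJ)/def2-SVP, in electronic energy in the gas phase, raises the barrier, counted from the separated molecules, by 13.9 kcal/mol. Then, going from B3LYP-D3(BJ)/def2-SVP to B3LYP-D3(BJ)/def2-TZVP//B3LYP-D3(BJ)/def2-SVP, in electronic energy in the gas phase, raises the barrier, counted from the separated molecules, by 11.9 kcal/mol. Finally, going from B3LYP-D3(BJ)/def2-SVP to M06-2X/6-311+G(d,p)//B3LYP-D3(BJ)/def2-SVP, in electronic energy in the gas phase, raises the barrier, counted from the separated molecules, by 4.5 kcal/mol.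

Where does the step lead? The step has a -26.7 kcal/mol reaction energy in electronic energy between the separate, relaxed molecules of the two sides at ωB97M-V/def2-TZVP//B3LYP-D3(BJ)/def2-SVP in the gas phase. The path shows a -18.8 kcal/mol reaction energy in electronic energy between the minima at the two ends of the path at ωB97M-V/def2-TZVP//B3LYP-D3(BJ)/def2-SVP in the gas phase. It also shows a -20.0 kcal/mol reaction energy in electronic energy between the minima at the two ends of the path at B3LYP-D3(BJ)/def2-SVP in the gas phase. The blind forecast of -22.0 kcal/mol for the reaction energy in electronic energy between the separate, relaxed molecules of the two sides at ωB97M-V/def2-TZVP//B3LYP-D3(BJ)/def2-SVP in the gas phase was 4.7 kcal/mol too high.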